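At the reactant end of the path stand two molecules, the nitrone `C1CC1[N+:5](=[CH2:4])[O-:2]` and the unsaturated aldehyde `CC/[CH:1]=[CH:9]/C=O`. In the nitrone, N5 carries the cyclopropyl group and a formal positive charge; it is joined to the methylene end C4 by a double bond and to O2, which carries a formal negative charge, by a single bond. The three atoms C4, N5 and O2 form a chain with C4 and O2 as its two ends. In the aldehyde, C1 and C9 are joined by a double bond; C1 bears the ethyl group and C9 bears the formyl group. The product is `CC[C@H:1]1[O:2][N:5](C2CC2)[CH2:4][C@@H:9]1C=O`. Its ring has five atoms, in the sequence C1, O2, N5, C4, C9, and the drawing holds no formal charges. The ethyl group stays on C1, the formyl group on C9 and the cyclopropyl group on N5.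

Reading the two drawings against each other gives the changes. Two bonds form, C4-C9 and O2-C1. C4-N5 drops to a single bond, and C9-C1 drops to a single bond. Each new bond joins one end of the chain to one carbon of the former double bond. At the transition state of this step the reacting atoms form a ring of five atoms, and its shape is endo, with the formyl group s-trans to the reacting C9-C1 double bond.

What the structures leave open comes down to three questions. How high is the barrier of this step? Where along the stretch of the path in which the bonds change does the transition state lie? And do C4-C9 and O2-C1 change together or one after the other?

Answering them takes two conventions. Barriers are counted from the complex of the two partners; unless something else is named they are given in electronic energy, in the gas phase, at B3LYP-D3(BJ)/def2-SVP. Bond orders are Wiberg bond orders in the IAO basis.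

The atoms to watch on the climb are the two pairs that the product holds bonded, C4 with C9 and O2 with C1. At 24% of the stretch of the path in which the bonds change the electronic energy at B3LYP-D3(BJ)/def2-SVP in the gas phase is 6.8 kcal/mol above the complex of the two partners, with C4-C9 at 2.57 Å (bond order 0.10), O2-C1 at 2.23 Å (0.18).

Next comes the saddle point, which gives the height of the step. The saddle point gives the step an 11.5 kcal/mol barrier in electronic energy above the complex of the two partners at B3LYP-D3(BJ)/def2-SVP in the gas phase. Beside it stands a 13.9 kcal/mol barrier in electronic energy above the complex of the two partners at ωB97M-V/def2-TZVP//B3LYP-D3(BJ)/def2-SVP in the gas phase.

The position of this saddle point along the stretch is the next thing to look at. The transition state lies at 52% of the stretch of the path in which the bonds change, and judged by how far the bond changes have come, the transition state is central.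

To see how the two new bonds share the stretch, each one is placed by the midpoint of its own change. C4-C9 reaches half of its change at 61% of the stretch of the path in which the bonds change, and O2-C1 reaches half of its change at 56% of that stretch. Along the path the bonds change in one stage.

The remaining look goes to the product end of the stretch, with the same two pairs of atoms, now in the ring of the product. At 99% of the stretch of the path in which the bonds change the electronic energy at B3LYP-D3(BJ)/def2-SVP in the gas phase is 13.6 kcal/mol below the complex of the two partners, with C4-C9 at 1.60 Å (bond order 0.92), O2-C1 at 1.48 Å (0.90).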